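Question: for the opening of the epoxide ring of `COC[C@H]1[CH2:4][O:2]1` by `CC(C)(C)[O-:6]`, how high is the barrier, how long are the two changing bonds at the saddle point, and where on the path does that saddle point lie?

The forecaster could see the two drawn structures, the two bonds that change, the method and the medium. It could see no energy, no length and no charge from the calculation. The drawing itself says this much. An alkoxide oxygen, O6, carries the formal negative charge and sits on a tertiary carbon with three methyl groups. The other molecule holds a three-membered ring of two carbons and one oxygen. C4 is the methylene carbon of that ring, and the other ring carbon bears the methoxymethyl group. O6-C4 forms and C4-O2 breaks, so O2 ends as the new alkoxide oxygen of the open chain `COC[C@H]([O-:2])[CH2:4][O:6]C(C)(C)C`. For the names used from here on, partner A is `CC(C)(C)[O-:6]`, which bears O6, and partner B is `COC[C@H]1[CH2:4][O:2]1`, which bears O2 and C4.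

On the barrier, the forecaster reasoned that the attacking alkoxide is strong but large. It thought that the departing oxygen is itself an alkoxide and therefore a poor leaving group. Its departure was expected to be paid for mainly by the opening of the small ring. The forecaster argued that the medium would stabilise the localised charge of the free anion, and that this would push the barrier up. It reasoned that the tert-butyl group coming up to the back of C4 would add to the height as well.

On the geometry, the forecaster reasoned that a charged nucleophile in a reaction expected to release energy should meet its saddle point with the new bond still long. The ring bond was expected to be stretched only in part. The forecaster concluded that the transition state would be early.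

Now the calculation, beginning with the geometry. The ring bond starts with C4-O2 at 1.44 Å at the reactant end of the path. The optimised saddle point has O6-C4 at 2.18 Å at the transition state. On this distance, the forecast of 2.05 Å for O6-C4 is 0.13 Å shorter than the calculated value and counts as a hit. The ring bond at the same point shows C4-O2 at 1.77 Å. The forecast of 1.85 Å for C4-O2 is 0.08 Å longer than the calculated value and counts as a hit. The saddle point carries a single imaginary frequency of 542i cm-1, and the path has a single stage.

The next question is how far the two bonds have come in electronic terms. A word on definitions: the charges are IAO charges and the bond orders are of Wiberg's kind, in the IAO basis, at B3LYP-D3(BJ)/ma-def2-SVP (with p functions on hydrogen). The new bond shows an O6-C4 bond order of 0.27 at the transition state, and O6-C4 stands at 28% of its change in bond order. The ring bond keeps a C4-O2 bond order of 0.59, and C4-O2 stands at 40% of its change in bond order. Over the pair, on average the two forming and breaking bonds stand at 34% of their change in bond order. As to the place of the saddle point on the path, the blind forecast that the transition state would be early holds: the saddle point is early.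

The charges tell where the electrons go. O6 begins with a charge of -1.02 e on O6 at the reactant end of the path and carries a charge of -0.81 e on O6 at the transition state. O2 begins with a charge of -0.47 e on O2 at the reactant end of the path and carries a charge of -0.69 e on O2 at the transition state. Between the two molecules, partner A has given up 0.26 e of charge at the transition state.

What remains is the energy. The convention: unless something else is named, an energy here is an electronic energy at ωB97M-V/def2-TZVP on geometries from B3LYP-D3(BJ)/ma-def2-SVP (with p functions on hydrogen) in a conductor-like polarizable continuum model of methanol, and a barrier is counted from the separated molecules; the geometries were optimised in that medium too. Across the whole step the computed result is a reaction energy in electronic energy between the separate, relaxed molecules of the two sides at ωB97M-V/def2-TZVP//B3LYP-D3(BJ)/ma-def2-SVP (with p functions on hydrogen) in a conductor-like polarizable continuum model of methanol that comes to -27.9 kcal/mol. The climb to the saddle point comes out as a 12.2 kcal/mol barrier in electronic energy above the separated molecules at ωB97M-V/def2-TZVP//B3LYP-D3(BJ)/ma-def2-SVP (with p functions on hydrogen) in a conductor-like polarizable continuum model of methanol. For this height, the blind forecast of 24.0 kcal/mol for the barrier in electronic energy above the separated molecules at ωB97M-V/def2-TZVP//B3LYP-D3(BJ)/ma-def2-SVP (with p functions on hydrogen) in a conductor-like polarizable continuum model of methanol lies 11.8 kcal/mol over the calculated value.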